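`F[C:1](=[CH2:9])[CH:3]=[O:6].C1C[CH:8]=[CH:7]1>>F[C:1]1=[CH:3][O:6][C@@H:8]2CC[C@@H:7]2[CH2:9]1`

`Cl[C:1](=[CH2:9])[CH:3]=[O:6].C1C[CH:8]=[CH:7]1>>Cl[C:1]1=[CH:3][O:6][C@@H:8]2CC[C@@H:7]2[CH2:9]1`

The pair shown is made of two reactions of a single class: each time, from left to right as drawn, a hetero-Diels-Alder reaction of a heterodiene with an alkene.

One change separates the two: the fluoro member has fluorine on C1 where the chloro member has chlorine. The left-hand side of each member holds two molecules. One is an open chain of C9, C1, C3 and O6, with double bonds at C9-C1 and C3-O6. The other is a four-membered carbon ring with a double bond at C7-C8. The right-hand side holds one molecule: a six-membered ring of C1, C3, O6, C8, C7 and C9, fused at C7-C8 to the four-membered ring. Two bonds form, C9-C7 and O6-C8. C9-C1, C3-O6 and C7-C8 each drop to a single bond, and C1-C3 rises to a double bond. The halogen stands on C1 on both sides. C1 is itself an atom whose bonds change, and it is next to C9, an end of the new C9-C7 bond.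

Reactants and products keep the structures optimised at B3LYP-D3(BJ)/def2-SVP, where their harmonic frequencies are computed as well; which member has the lower, that is the more negative, reaction energy is said only for differences above 1.0 kcal/mol; either member's reaction energy is a difference between the separate, relaxed molecules of the two sides: right-hand side less left-hand side; the level B3LYP-D3(BJ)/def2-SVP and the gas phase are common to the four reaction energies; each free energy is that of ideal gases at 1 atm and 298.15 K; two molecules end as one in both reactions: translation and rotation are given up for vibration, a loss of entropy that the free energy counts and the electronic energy does not.

Taken in electronic energy, the reaction energy is -35.8 kcal/mol in the fluoro member's case and -38.1 kcal/mol in the chloro member's: the chloro member is lower in reaction energy by 2.3 kcal/mol.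

In free energy, -17.0 kcal/mol is computed as the reaction energy of the fluoro member, -19.2 kcal/mol as that of the chloro member, so that the chloro member lies 2.2 kcal/mol lower.

The chloro member's reaction energy less the fluoro member's equals the energy of an exchange on paper, in which the chloro member's reaction runs forwards and the fluoro member's backwards.

As the kind of energy changes, the fluoro member's reaction energy shifts by +18.8 kcal/mol, the chloro member's by +18.9 kcal/mol; the difference between the two changes by 0.1 kcal/mol, from -2.3 kcal/mol to -2.2 kcal/mol.

For 112 counted pairs from 141 reactions of the class, this change of the kind of energy shifts a reaction energy by 19.0 kcal/mol and the difference within a pair by 0.2 kcal/mol, median sizes; in eight pairs out of ten the difference changes by at most 0.4 kcal/mol; a lower member is named in electronic energy in 76 pairs; in free energy that member stays lower in 69, gives way in none, and the call is too close in 7; the pairs counted for the class include this pair.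

In the case of one more pair from this class, take the difference as it stands in electronic energy and use that value in free energy: eight pairs out of ten stay within 0.4 kcal/mol; the lower member stays the lower in 69 of 76 pairs that can be ranked; a difference changes by 0.2 kcal/mol in the median, a reaction energy on its own shifts by 19.0 kcal/mol: at least twice as much; agreement between the two settings is counted; the accuracy of the harmonic treatment is a separate matter.

Carried over unchanged, this pair's difference would be off by 0.1 kcal/mol, within the 0.4 kcal/mol allowed; the chloro member stays the lower member, in electronic energy and in free energy.

How often such an estimate holds was counted on some computed cases of the class; for further cases it may hold less often.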